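I start at the reactant end, with both molecules still whole. One is `C/[N+:4]([CH2-:7])=[CH:1]/C#N`. It has a positive nitrogen N4 that carries a methyl group. On one side of N4 sits the methylene carbon C7, drawn with a negative charge. On the other side sits C1, drawn with a double bond to N4, and C1 bears the cyano group. The other molecule is `COC[CH:3]=[CH2:2]`. Its alkene runs from the unsubstituted end C2 to C3, and C3 carries the methoxymethyl group.

Now the product, `COC[C@@H:3]1[C@@H:1](C#N)[N:4](C)[CH2:7][CH2:2]1`. I trace the ring: C3, C1, N4, C7, C2, and back to C3. That is a ring of five atoms. So I know what has to happen. C1-C3 forms. C7-C2 forms. C3-C2 drops to a single bond, and so does N4-C1. The cyano group on C1 and the methoxymethyl group on C3 end up on neighbouring ring carbons. The shape of the transition state in the calculation is endo.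

I write down my questions and leave them open. Where on the path does the transition state lie? How high is it? How long are the two new contacts at the points I visit? Does the path hold a stop on the way?

I need conventions, and I fix them once. For the energies, what follows is electronic energy at B3LYP-D3(BJ)/def2-SVP in the gas phase wherever nothing else is named, with each barrier counted from the complex of the two partners. For the bonding, the bond orders are of Wiberg's kind, in the IAO basis and the charges are IAO charges.

I go to the reactant end of the stretch and look at the two carbon-carbon contacts. In the calculation, 2% into the stretch of the path in which the bonds change, the electronic energy at B3LYP-D3(BJ)/def2-SVP in the gas phase stands at 2.2 kcal/mol above the complex of the two partners; C1-C3 is 2.84 Å long (bond order 0.06), C7-C2 is 2.70 Å long (0.09).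

Next I want the top of the path. Where is it? Along the computed path, the transition state comes at 35% of the stretch of the path in which the bonds change. By that measure, judged by how far the bond changes have come, the transition state is early.

How high is it? The path's own level gives a barrier of 6.3 kcal/mol in electronic energy above the complex of the two partners at B3LYP-D3(BJ)/def2-SVP in the gas phase. A second energy on the same geometry gives a barrier of 8.3 kcal/mol in electronic energy above the complex of the two partners at ωB97M-V/def2-TZVP//B3LYP-D3(BJ)/def2-SVP in the gas phase.

Now the question of a stop on the way. As computed, the path runs in one stage.

Then the two new bonds, each taken by itself. For the bond at the cyano-bearing carbon, C1-C3 reaches half of its change at 56% of the stretch of the path in which the bonds change. For the bond at the methylene carbon, C7-C2 reaches half of its change at 46% of that stretch.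

I move on past the top, to a point near the middle of the stretch. The things to look at there are again the same two contacts and the energy. At this point, 49% into the stretch of the path in which the bonds change, the electronic energy at B3LYP-D3(BJ)/def2-SVP in the gas phase stands at 3.6 kcal/mol above the complex of the two partners; C1-C3 is 2.37 Å long (bond order 0.39), C7-C2 is 2.08 Å long (0.56).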